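What can be read off the drawing before any energy is asked for? In `C[C:1](=[CH2:7])[O:8][CH2:2]/[CH:4]=[CH:3]/c1ccncc1` the carbon C1 bears a methyl group, the methylene C7 and the oxygen O8. O8 is tied to the methylene C2, C2 to C4, and C3 carries a pyridyl ring. On the way to `C[C:1]([CH2:7][C@@H:3](c1ccncc1)[CH:4]=[CH2:2])=[O:8]` the bond C7-C3 forms and O8-C2 breaks. C1-O8 rises to a double bond, as does C2-C4, while C7-C1 drops to a single bond, and so does C4-C3. The reacting atoms form a ring of six atoms at the saddle point, in the boat shape.

What would one guess from that alone? The forecaster reasoned that a strong carbonyl group replaces a weaker enol ether linkage, so the step should release energy. It thought that the alkene's lost conjugation with the pyridyl ring would cost something. The forecaster argued that the pyridyl ring and the methyl group should ease the climb, while the boat shape was expected to add to it.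

Which convention has to be fixed before a number means anything? Here barriers are counted from the reactant at its lowest located minimum; unless something else is named they are given in electronic energy, in the gas phase, at ωB97M-V/def2-TZVP//B3LYP-D3(BJ)/def2-SVP. On those terms the saddle point stands for a 36.1 kcal/mol barrier in electronic energy above the reactant at its lowest located minimum at ωB97M-V/def2-TZVP//B3LYP-D3(BJ)/def2-SVP in the gas phase. As to the height, the blind forecast of 32.0 kcal/mol for the barrier in electronic energy above the reactant at its lowest located minimum at ωB97M-V/def2-TZVP//B3LYP-D3(BJ)/def2-SVP in the gas phase was 4.1 kcal/mol too low. For the balance between the two sides, the blind forecast of -20.0 kcal/mol for the reaction energy in electronic energy between the separate, relaxed molecules of the two sides at ωB97M-V/def2-TZVP//B3LYP-D3(BJ)/def2-SVP in the gas phase was 3.6 kcal/mol too low.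

From where else can one count? The path's own end point leaves a 35.1 kcal/mol barrier in electronic energy above the minimum at the reactant end of the path at ωB97M-V/def2-TZVP//B3LYP-D3(BJ)/def2-SVP in the gas phase.

What happens as the kind of energy changes? With the vibrational ground level included, going from electronic energy to electronic energy with zero-point energy at B3LYP-D3(BJ)/def2-SVP in the gas phase lowers the barrier, counted from the reactant at its lowest located minimum, by 1.6 kcal/mol. The enthalpy of activation is the difference in heat content between saddle point and starting minimum, thermal terms included. For it, going from electronic energy to enthalpy at B3LYP-D3(BJ)/def2-SVP in the gas phase lowers the barrier, counted from the reactant at its lowest located minimum, by 2.0 kcal/mol. Next, going from electronic energy to free energy (harmonic, 1 atm) at B3LYP-D3(BJ)/def2-SVP in the gas phase moves the barrier, counted from the reactant at its lowest located minimum, by 0.4 kcal/mol, which counts as about the same. With the soft vibrations treated separately and the standard state changed, the calculation arrives at a 35.2 kcal/mol barrier in free energy (low modes after Grimme, 1 M) above the reactant at its lowest located minimum at ωB97M-V/def2-TZVP//B3LYP-D3(BJ)/def2-SVP in the gas phase.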